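Which bonds change between the named atoms in the step `C(C[CH3:7])O[CH:1]=[O:9]>>C1C[CH2:7][C@H:1]([OH:9])O1`, and how high is its barrier?

C7-C1 and O9-H7 have to be made, C7-H7 has to be broken, and C1-O9 drops to a single bond. What is called its class here: steps of two public data sets, computed anew, whose bonds form, break and change in order between the same elements and in the same pattern as this one's.

The reactant is propyl formate, an ester of formic acid with an unbranched chain of three carbons on the ester oxygen. C1 is the formyl carbon: it bears one hydrogen, the double bond to O9 and a single bond to the ester oxygen. O9 is the carbonyl oxygen and is bonded to C1 alone. C7 is the terminal methyl carbon of the chain: it bears three hydrogens, one of which is H7, and it is joined to the central methylene carbon. Along the chain, three atoms lie between C7 and C1: two methylene carbons and the ester oxygen. The two ends of the molecule are therefore the reacting ends. The step takes place within this one molecule, nothing is added or lost, and neither structure carries a formal charge.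

H7 leaves C7 and ends on O9 in the same step in which C7 forms its new bond to C1. At the saddle point the reacting atoms C7, H7, O9 and C1 form a ring of four atoms.

The product, `[OH:9][C@H:1]1[CH2:7]CCO1`, has a new five-membered ring, closed by C7-C1, with the former ester oxygen as its ring oxygen. C1 now bears a hydroxyl group made of O9 and the former H7, one hydrogen, the ring oxygen and C7, and it is drawn with one configuration. C7 is now a ring methylene carbon.

Counted from the minimum at the reactant end of the path: electronic energies, gas phase, geometries from B3LYP-D3(BJ)/def2-SVP throughout. At B3LYP/def2-SVP this step's barrier is 88.9 kcal/mol, at B3LYP-D3(BJ)/def2-SVP 88.2 kcal/mol: a move by -0.7 kcal/mol. Among the 95 steps of its class computed alike the median move is -0.5 kcal/mol; between -1.4 kcal/mol and 0.0 kcal/mol lie eight of ten: this step lies inside that span. The class's median move, -0.5 kcal/mol, is small: what counts on a next step of this class computed alike is the allowance: the barrier at B3LYP/def2-SVP with the median added came within 0.9 kcal/mol of the barrier at B3LYP-D3(BJ)/def2-SVP in eight of ten or more of these steps. This step's own sum, 88.4 kcal/mol, misses its barrier at B3LYP-D3(BJ)/def2-SVP by 0.2 kcal/mol: within the allowance; taken as it is, the barrier at B3LYP/def2-SVP misses that at B3LYP-D3(BJ)/def2-SVP by 0.7 kcal/mol; this step is one of the 95 steps counted.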